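Question: what does this step make of its open chain, bond by bond, and what stands at the atoms that react? Drawn as `C/[CH:2]=[CH:6]/[CH-:4][N+:3]#[C:9]c1cccc(F)c1>>C[C@H:2]1[CH:6]=[CH:4][N:3]=[C:9]1c1cccc(F)c1`, the step has a methyl group and a hydrogen on C2, and a meta-fluorophenyl ring on C9. As drawn, from left to right, this step is a 1,5-electrocyclisation of a C-vinyl nitrile ylide. The reactant is an overall neutral open chain with two formal charges: C4 carries the negative charge and one hydrogen, and N3 carries the positive charge. N3 is bonded to C4 and, by a triple bond, to C9. Beyond C4 stands C6, which carries one hydrogen and is double-bonded to C2, and that double bond is drawn trans. The product is a neutral five-membered ring with one nitrogen and no formal charges. Its ring atoms run C2, C6, C4, N3, C9. C9-C2 is the new bond, the one bond that forms, and it closes the ring. No link between two atoms is gone. C6-C2 drops to a single bond, and C4-C6 rises to a double bond. The triple bond at N3 appears as a double bond in the product. C2 now has four different neighbours and is a stereocentre as drawn. The two levels differ in how the energy is computed, not in the structures: the geometries are those of B3LYP-D3(BJ)/def2-SVP; electronic energies in the gas phase are used throughout; by reaction energy is meant the difference between the reactant and the product, each at its lowest located minimum. This step's reaction energy reads -39.7 kcal/mol at B3LYP-D3(BJ)/def2-SVP and -49.0 kcal/mol at ωB97M-V/def2-TZVP; the shift is -9.3 kcal/mol. In this class, with 145 steps counted, the same change of level shifts the reaction energy by -8.9 kcal/mol in the median, by -9.8 kcal/mol to -7.4 kcal/mol in eight of ten; among those counted, this step lies inside that span. With a further step of this class in hand, the estimate of the reaction energy at ωB97M-V/def2-TZVP is the value at B3LYP-D3(BJ)/def2-SVP less 8.9 kcal/mol, usually to within 1.5 kcal/mol (how far that span reaches from its median); it is the shift's spread that the margin measures: how near either level comes to the true value is another matter. Applied to this step, the rule turns -39.7 kcal/mol into -48.6 kcal/mol (less 8.9 kcal/mol); the value computed at ωB97M-V/def2-TZVP is -49.0 kcal/mol, a gap of 0.4 kcal/mol, inside the margin; taken over unchanged, the value at B3LYP-D3(BJ)/def2-SVP would lie 9.3 kcal/mol from the one at ωB97M-V/def2-TZVP.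

How often such an estimate holds was counted on some computed cases of the class; for further cases it may hold less often.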